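`CC(=O)[CH:3]=[N+:4]=[N-:6].C/[CH:1]=[N:2]/C`

Which bonds have to be made and broken between C3, N4, N6, C1 and N2 in `CC(=O)[CH:3]=[N+:4]=[N-:6].C/[CH:1]=[N:2]/C>>CC(=O)[C@@H:3]1[N:4]=[N:6][N:2](C)[C@H:1]1C`? As drawn, from left to right, this step is a 1,3-dipolar cycloaddition of a diazo compound to an imine. You make two bonds, C3-C1 and N6-N2. And which do you break? As drawn, none: no atom leaves its partner. What do you start from? On the left stands the diazo compound `CC(=O)[CH:3]=[N+:4]=[N-:6]`. Its C3 carries an acetyl group and one hydrogen and is double-bonded to N4, which bears the positive formal charge, while the end atom N6 bears the negative one. Its partner is the imine `C/[CH:1]=[N:2]/C`, in which C1 carries a methyl group and one hydrogen and is double-bonded to N2, and N2 carries a methyl group of its own. What do you end with? The product `CC(=O)[C@@H:3]1[N:4]=[N:6][N:2](C)[C@H:1]1C` is one molecule with a ring of five atoms, running C3, N4, N6, N2, C1 and back to C3. C3-N4 drops to a single bond, and C1-N2 drops to a single bond. N4 and N6 have lost their formal charges. Each of C3 and C1 is a stereocentre in the product, drawn with a defined configuration.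

One set of geometries, optimised at B3LYP-D3(BJ)/def2-SVP, serves both levels; each reaction energy is taken between the separate, relaxed molecules of the two sides; electronic energies in the gas phase are used throughout. This step's reaction energy is -20.7 kcal/mol at B3LYP-D3(BJ)/def2-SVP and -13.5 kcal/mol at B3LYP-D3(BJ)/def2-TZVP, a shift of +7.2 kcal/mol. Among the 68 steps counted for this class, the same change of level shifts the reaction energy by +6.8 kcal/mol in the median, by +5.6 kcal/mol to +8.4 kcal/mol in eight of ten; this step, one of those counted, lies inside that span. For a further step of this class, the class's rule gives its reaction energy at B3LYP-D3(BJ)/def2-TZVP as the one at B3LYP-D3(BJ)/def2-SVP plus 6.8 kcal/mol, with a margin of 1.6 kcal/mol (how far the span above reaches from its median); what the margin covers is the shift's spread among the counted steps, not the error of either level. On this step: -20.7 kcal/mol plus 6.8 kcal/mol gives -13.9 kcal/mol; the calculation at B3LYP-D3(BJ)/def2-TZVP has -13.5 kcal/mol; the difference, 0.4 kcal/mol, is inside the margin. B3LYP-D3(BJ)/def2-TZVP puts this step's reaction energy too high: on the same geometries ωB97M-V/def2-TZVP gives -23.2 kcal/mol.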